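Take a look at the step as drawn: `C[C@H:2](c1cccc([N+](=O)[O-])c1)[c:1]1[n:5][o:4][c:7](=O)[o:3]1>>C[C@H:2](c1cccc([N+](=O)[O-])c1)[N:5]=[C:1]=[O:3].O=[C:7]=[O:4]`. What sits on the reacting atoms? C2 carries a methyl group, a hydrogen and a phenyl ring with a nitro group in the meta position, and its fourth bond goes to C1, a carbon of the heterocycle.

The step drawn here, read from left to right, is a loss of carbon dioxide from a dioxazolone to an isocyanate (the Lossen type).

What is the molecule on the left? It is the dioxazolone `C[C@H:2](c1cccc([N+](=O)[O-])c1)[c:1]1[n:5][o:4][c:7](=O)[o:3]1`, and its ring has five atoms. Going round from C1, you meet N5, O4, C7 and O3, and O3 closes the ring onto C1. C7 also bears a carbonyl oxygen outside the ring.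

What do you find on the right? There are two molecules. One is the isocyanate `C[C@@H:2]([N:5]=[C:1]=[O:3])c1cccc([N+](=O)[O-])c1`, where C2 is bonded to N5, and N5, C1 and O3 make up the isocyanate group. The other is carbon dioxide, `O=[C:7]=[O:4]`, built from C7, O4 and that carbonyl oxygen.

Which bond is new? C2-N5 forms, as C2 passes from C1 to N5. Which bonds are gone? Three bonds break: C2-C1, N5-O4 and C7-O3. What becomes of O3 and O4? C1-O3 rises to a double bond in the isocyanate, and O4-C7 rises to a double bond in carbon dioxide.

Reaction energies are differences between the separate, relaxed molecules of the two sides; both levels are run on one set of geometries, from B3LYP-D3(BJ)/def2-SVP; all energies are electronic energies in the gas phase. For this step the calculation gives a reaction energy of -44.8 kcal/mol at B3LYP/def2-SVP and of -40.9 kcal/mol at B3LYP-D3(BJ)/def2-SVP; that is a shift of +3.9 kcal/mol. Over 256 counted steps of this class, the median shift is +3.5 kcal/mol and eight of ten fall between +3.2 kcal/mol and +4.2 kcal/mol; this step, one of those counted, lies inside that span. As to a further step of the class, its reaction energy at B3LYP/def2-SVP plus 3.5 kcal/mol stands for the one at B3LYP-D3(BJ)/def2-SVP, give or take 0.7 kcal/mol (how far the span above reaches from its median); it is the shift's spread that the margin measures: how near either level comes to the true value is another matter. This step by the rule: -44.8 kcal/mol plus 3.5 kcal/mol comes to -41.3 kcal/mol; the calculation at B3LYP-D3(BJ)/def2-SVP has -40.9 kcal/mol; 0.4 kcal/mol apart, inside the margin.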